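`CC(=O)O/[CH:8]=[CH:3]\[CH:1]=[CH2:6].FC(F)[CH:7]=[O:9]`

What does the group on C7 of an aldehyde do to its ring closure with the diene `C=C/C=C\OC(C)=O`? With difluoromethyl on that carbon the aldehyde is `O=CC(F)F`, and the reaction as drawn is `CC(=O)O/[CH:8]=[CH:3]\[CH:1]=[CH2:6].FC(F)[CH:7]=[O:9]>>CC(=O)O[C@H:8]1[CH:3]=[CH:1][CH2:6][C@@H:7](C(F)F)[O:9]1`. Two new bonds form in the same step: C6, the methylene end of the diene, joins C7, and the carbonyl oxygen O9 joins C8, the diene carbon that bears the ester group. In the drawing, C1-C3 rises to a double bond, while C6-C1, C3-C8 and C7-O9 each drop to a single bond. The product `CC(=O)O[C@H]1C=CC[C@@H](C(F)F)O1` has a six-membered ring with one ring oxygen.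

The second member keeps the diene and replaces difluoromethyl by oxazol-2-yl, giving the aldehyde `[O:9]=[CH:7]c1ncco1`. The change sits directly on C7, an atom of one new bond, and next to O9, an atom of the other. Two questions are open. How high is the barrier in each member? And which of the new bonds, C6-C7 or C8-O9, differs between the two transition states?

Energies are given in electronic energy at ωB97M-V/def2-TZVP//B3LYP-D3(BJ)/def2-SVP in the gas phase and a barrier is counted from the separated molecules, unless something else is named. For this pair, from the difluoromethyl member to the oxazol-2-yl member the barrier in electronic energy above the separated molecules at ωB97M-V/def2-TZVP//B3LYP-D3(BJ)/def2-SVP in the gas phase goes up by 3.6 kcal/mol, from 18.7 kcal/mol to 22.3 kcal/mol.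

Each transition state can now be taken apart bond by bond. By bond order is meant the Wiberg bond order in the IAO basis, by charge the IAO charge, at B3LYP-D3(BJ)/def2-SVP. The group is attached to C7. The bond to look at next is C6-C7, along with the charges on the carbons at the ends of the new bonds. What do these look like in the two members? The two members are about the same in the share of its change in bond order that C6-C7 has made, the charge on C6, the charge on C8 and the charge on C7, all at the transition state.

O9 is bonded to C7. What then of C8-O9, the bond that O9 forms with the diene? The share of its change in bond order that C8-O9 has made at the transition state of the oxazol-2-yl member, 36%, is larger than that at the transition state of the difluoromethyl member, 28%. The two new bonds of the difluoromethyl member can also be set against each other: at the transition state of the difluoromethyl member, C6-C7 is further along than C8-O9. How much charge does O9 hold at this point? The charge on O9 at the transition state of the difluoromethyl member, -0.47 e, is more negative than that at the transition state of the oxazol-2-yl member, -0.44 e.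

The path ends at the product ring, and the two reaction energies stand side by side: the reaction energy in electronic energy between the separate, relaxed molecules of the two sides at ωB97M-V/def2-TZVP//B3LYP-D3(BJ)/def2-SVP in the gas phase for the oxazol-2-yl member, -33.1 kcal/mol, is higher than that for the difluoromethyl member, -35.4 kcal/mol. Another view of the two barriers comes from the method used for the geometries: the barrier in electronic energy above the separated molecules at B3LYP-D3(BJ)/def2-SVP in the gas phase for the oxazol-2-yl member, 16.4 kcal/mol, is higher than that for the difluoromethyl member, 11.2 kcal/mol.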